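The question is what has to happen at the labelled atoms of `C[C:2](=[S:5])[O:8][c:4]1ccccc1-c1ccccc1>>C[C:2]([S:5][c:4]1ccccc1-c1ccccc1)=[O:8]` for C4-S5 to be made and C4-O8 to be broken, and what the calculations give for this step. The step drawn here, read from left to right, is a 1,3 shift of an aryl group from oxygen to sulfur in O-aryl thiono compounds.

The molecule on the left is a thiono ester of acetic acid. Its central carbon, C2, carries a methyl group, a double bond to S5 and a single bond to O8. O8 is the bridge to the aryl group: besides C2, its partner is C4, a carbon of a benzene ring. C4 has two ring neighbours, and one of these carries a phenyl group. The aryl group is a biphenyl unit, and each of its two rings has six carbon atoms. The molecule on the right is a thioester of acetic acid, in which C2 carries the methyl group, a double bond to O8 and a single bond to S5. S5 now forms the bridge to the aryl group. C4-S5 forms as a single bond between sulfur and the ring carbon, and C4-O8 breaks, which leaves O8 with C2 as its one partner. At the central carbon, O8-C2 rises to a double bond and C2-S5 drops to a single bond. C2 bears no hydrogen on either side, and neither does C4.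

The two levels differ in how the energy is computed, not in the structures: the geometries are those of B3LYP-D3(BJ)/def2-SVP; all energies are electronic energies in the gas phase; reaction energies are differences between the reactant and the product, each at its lowest located minimum. This step's reaction energy is -9.8 kcal/mol at B3LYP-D3(BJ)/def2-SVP and -12.2 kcal/mol at B3LYP-D3(BJ)/def2-TZVP: a shift of -2.4 kcal/mol. Among the 253 steps counted for this class, the same change of level shifts the reaction energy by -2.4 kcal/mol in the median, by -2.9 kcal/mol to -2.2 kcal/mol in eight of ten; among those counted, this step lies inside that span. Given a further step of the class, the reaction energy at B3LYP-D3(BJ)/def2-TZVP is estimated as the one at B3LYP-D3(BJ)/def2-SVP less 2.4 kcal/mol; 0.5 kcal/mol is the margin, as far as that span reaches from the median; what the margin covers is the shift's spread among the counted steps, not the error of either level. On this step -9.8 kcal/mol less 2.4 kcal/mol gives -12.2 kcal/mol, which is the value computed at B3LYP-D3(BJ)/def2-TZVP to the tenth; the rule aside, 2.4 kcal/mol separates the value at B3LYP-D3(BJ)/def2-SVP from the value at B3LYP-D3(BJ)/def2-TZVP.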